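`COC(=O)[C:8]1=[CH:5][C@H:3]2[C@H](C)[C@@H](C=O)[C@@H:4]1[O:7][C:9]2=O`

Take two bonds, C3-C9 and C4-O7, and find them in the reaction as drawn: `COC(=O)[C:8]1=[CH:5][C@H:3]2[C@H](C)[C@@H](C=O)[C@@H:4]1[O:7][C:9]2=O>>COC(=O)[C:8]1=[CH:4][C@H](C=O)[C@@H](C)[CH:3]=[CH:5]1.O=[C:9]=[O:7]`. As drawn, from left to right, this step is a retro-Diels-Alder loss of carbon dioxide from the bicyclic adduct of a 2-pyrone and an alkene. What are you looking at on the left? The reactant is bicyclic. Its six-membered carbocycle runs from C8, which bears the methyl ester group, by a double bond to C5, which bears one hydrogen, then to C3, then through a carbon with a methyl group and a carbon with a formyl group to C4, and from C4 back to C8. C3 and C4 each bear one hydrogen as well. What else links C3 to C4? A lactone bridge: C4 holds O7, O7 holds C9, and C9, with its carbonyl oxygen, is joined to C3. Which bonds go? C3-C9 breaks and C4-O7 breaks. C9 leaves with both its oxygens as carbon dioxide, in which O7-C9 rises to a double bond. And what happens in the ring? C3-C5 rises to a double bond, C8-C4 rises to a double bond, and C5-C8 drops to a single bond. Beside the carbon dioxide, the right side holds a six-membered carbocycle with two ring double bonds. The structures are the gas-phase ones throughout, and a solvent model is laid on them in single-point calculations; the barriers told here are electronic energies, all at B3LYP-D3(BJ)/def2-SVP; barriers are heights above the reactant at its lowest located minimum. This step's barrier is 33.3 kcal/mol in the gas phase and 32.7 kcal/mol in a conductor-like polarizable continuum model of toluene, a shift of -0.6 kcal/mol with the change of medium. Taking the 400 counted steps of the class together, this change of medium moves the barrier by -0.9 kcal/mol in the median; -1.2 kcal/mol to -0.3 kcal/mol covers eight of ten steps; this step belongs to those counted and lies within that span. Where a further step of this class comes in, its barrier in the gas phase less 0.9 kcal/mol stands for the one in the conductor-like model of toluene, the margin being 0.6 kcal/mol, the span's greatest distance from the median; no error of a continuum model is in that margin, only the spread of the shift; more than half of the median shift is margin here (0.6 kcal/mol of 0.9 kcal/mol): the direction carries to a further step, the size much less so. Taking this step as the case, 33.3 kcal/mol less 0.9 kcal/mol is 32.4 kcal/mol; in the conductor-like model of toluene the calculation finds 32.7 kcal/mol; the gap, 0.3 kcal/mol, lies inside the margin; with nothing taken off the gap would be 0.6 kcal/mol.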